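Start with the reactant, `C/[N:5]=[C:1](\C1CC1)[CH-:7][N+:4]#[C:9]c1ccccc1Cl`, and read off what sits where. N5 carries a methyl group and has a double bond to C1. C1 carries a cyclopropyl group and is also joined to C7. C7 has one hydrogen and a formal negative charge. Next comes N4, with a formal positive charge and a triple bond to C9, and C9 carries a phenyl ring with a chlorine beside the point of attachment.

Now put both sides next to each other: `C/[N:5]=[C:1](\C1CC1)[CH-:7][N+:4]#[C:9]c1ccccc1Cl>>C[n:5]1[c:1](C2CC2)[cH:7][n:4][c:9]1-c1ccccc1Cl`. The step drawn here, read from left to right, is a ring closure of a C-imidoyl nitrile ylide to an imidazole.

What has to happen? Compare the two drawings and you will find that C9-N5 forms, and no bond breaks outright. The ring of the product has five atoms. The rest of the change lies in how the bonds are drawn: C9-N4 is triple on the left, C1-N5 is double on the left and C7-C1 is single on the left, and all three are ring bonds on the right. So you have some questions to ask. How long is the new bond at the transition state? How far has it come? Where do the other three bonds stand at that point? And what happens to the charge on the two atoms that are joining?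

Take the length. In the calculation, the path passes through C9-N5 measuring 2.65 Å at the transition state and ends with C9-N5 measuring 1.38 Å at the product end of the path. Charges are IAO charges and bond orders are Wiberg bond orders in the IAO basis, at B3LYP-D3(BJ)/def2-SVP. How far has the new bond come in those terms? C9-N5 has made 7% of its change in bond order at the transition state, with a bond order of 0.14 for C9-N5. And the other three? That structure has a bond order of 1.16 for C7-C1, a bond order of 2.17 for C9-N4 and a bond order of 1.68 for C1-N5. Where does this place the saddle point on the path? The transition state is early.

What about the charges? For C9, the calculation has a charge of 0.06 e on C9 at the reactant end of the path and a charge of 0.18 e on C9 at the transition state. For N5, you find a charge of -0.34 e on N5 at the reactant end of the path and a charge of -0.36 e on N5 at the transition state.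

Now for the energies, and here is the convention: unless something else is named, an energy here is an electronic energy at ωB97M-V/def2-TZVP on geometries from B3LYP-D3(BJ)/def2-SVP in the gas phase and a barrier is counted from the reactant at its lowest located minimum. How high is the climb? The computed path has a barrier that comes to 2.2 kcal/mol above the reactant at its lowest located minimum, in electronic energy at ωB97M-V/def2-TZVP//B3LYP-D3(BJ)/def2-SVP in the gas phase. And where does the step end? It ends with a -69.1 kcal/mol reaction energy between the reactant and the product, each at its lowest located minimum, in electronic energy at ωB97M-V/def2-TZVP//B3LYP-D3(BJ)/def2-SVP in the gas phase.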